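The bonds to be made and broken are read off the reaction `F[B-:7](F)([CH2:2][CH:6]=[CH2:4])[N+:1](C1CCC1)=[CH2:9]>>F[B:7](F)[N:1](C1CCC1)[CH2:9][CH2:4][CH:6]=[CH2:2]`: C4-C9 forms and C2-B7 breaks. The step drawn here, read from left to right, is a transfer of the allyl group from boron to the imine carbon within the adduct of an allylborane with an imine, over a ring of six, giving an aminoborane. In the reactant, the boron atom B7 carries a formal negative charge and four substituents: two fluorine atoms, the methylene carbon C2 of the allyl group, and N1. The allyl chain runs from C2 through the methine carbon C6 to the terminal methylene carbon C4, with a double bond between C6 and C4. N1 carries the formal positive charge; besides B7 it bears a cyclobutyl group and a double bond to the methylene carbon C9, the imine carbon. Across the allyl chain, C4-C6 drops to a single bond and C6-C2 rises to a double bond, while N1-C9 drops to a single bond. The product has a new carbon-carbon bond between C4 and C9; C2 is now a terminal methylene end, B7 bears two fluorine atoms and N1, and neither boron nor nitrogen carries a formal charge. The geometries come from B3LYP-D3(BJ)/def2-SVP; the barriers, electronic energies in the gas phase, count from the reactant at its lowest located minimum. This step's numbers are for its boat transition state. 13.7 kcal/mol at B3LYP-D3(BJ)/def2-SVP, 18.3 kcal/mol at ωB97M-V/def2-TZVP: this step's barrier moves by +4.6 kcal/mol between the two. In its class 192 steps are computed alike, median move +3.8 kcal/mol; between +2.8 kcal/mol and +4.7 kcal/mol fall eight of ten moves: this step lies inside that span. The class's median added to the barrier at B3LYP-D3(BJ)/def2-SVP estimates the barrier at ωB97M-V/def2-TZVP for a next step computed alike, 1.0 kcal/mol being the allowance: it held in eight of ten or more of these steps. This step's own barriers, 13.7 kcal/mol at B3LYP-D3(BJ)/def2-SVP and 18.3 kcal/mol at ωB97M-V/def2-TZVP, differ by 4.6 kcal/mol; the median puts the sum at 17.5 kcal/mol, a distance of 0.8 kcal/mol: within the allowance. The 192 steps counted include this step.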